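Groups at the reacting atoms, straight from the drawing of the step: `O=c1o[cH:8][c:1](-c2ccccc2)[cH:5][cH:7]1.CC(=O)[C:9]#[CH:4]>>CC(=O)[C:9]1=[CH:4][C@H:8]2OC(=O)[C@@H:7]1[CH:5]=[C:1]2c1ccccc1`. As drawn, from left to right, this step is a Diels-Alder reaction of a 2-pyrone with an alkyne.

The pyrone `O=c1o[cH:8][c:1](-c2ccccc2)[cH:5][cH:7]1` is a six-membered ring holding one ring oxygen and one ring carbonyl, a cyclic ester. Walking around it from the ring oxygen: C8 carries a hydrogen, C1 carries the phenyl group, and C5 and C7 each carry a hydrogen. C7 is bonded to the ring carbonyl carbon, which leads back to the ring oxygen. The two pyrone carbons that take up the alkyne are therefore different: C8 is bonded to the ring oxygen, C7 to the carbonyl carbon. The phenyl group stands on neither of them. It is on C1, directly beside C8, while C5, beside C7, has just its hydrogen.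

The alkyne `CC(=O)[C:9]#[CH:4]` has two different ends as well. C9 carries the acetyl group, and C4 is the terminal carbon with its hydrogen.

Now the pairing as drawn. C7-C9 forms and C8-C4 forms. The alkyne carbon with the acetyl group goes to the pyrone carbon beside the ring carbonyl, and the terminal alkyne carbon goes to the pyrone carbon on the ring oxygen. Those are the two new bonds, and no bond breaks as drawn. The rest is a change of bond order: C5-C1 rises to a double bond, C7-C5 and C1-C8 each drop to a single bond, and C9-C4 drops to a double bond.

The product `CC(=O)[C:9]1=[CH:4][C@H:8]2OC(=O)[C@@H:7]1[CH:5]=[C:1]2c1ccccc1` is bridged and bicyclic. A new six-membered all-carbon ring closes, and the ester stays whole across it. C7 and C8 are the bridgeheads, each with one hydrogen, and both are stereocentres as drawn. Three bridges link them: the ester unit of ring oxygen and carbonyl carbon, the alkene of C5 and C1, and the alkene of C4 and C9. The phenyl group ends up on C1, bonded to bridgehead C8. The acetyl group ends up on C9, bonded to bridgehead C7.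

Energies are electronic, at B3LYP-D3(BJ)/def2-SVP in the gas phase, counted from the complex of the two partners; how far a bond has come means the share made of its change in Wiberg bond order between the path's two ends. This step's barrier is 20.1 kcal/mol and its reaction energy -34.8 kcal/mol. At the saddle point C7-C9 measures 2.58 Å (bond order 0.18) and C8-C4 measures 1.99 Å (bond order 0.45). The 157 steps of its class, computed alike, have a median of 33% for how far the two forming bonds have come at the saddle point, and eight of ten lie between 31% and 35%; here it is 32% on the mean: this step lies at the lower edge of that span, within a point of its end. Cut in two at their median reaction energy, -31.9 kcal/mol, these steps part so: the more downhill half has its saddle points at a median of 32%, the other half at 34%: in this class the bonds have come less far at the saddle points of the more downhill steps; this step is of the more downhill half. Its class beside two others computed alike, in the order of their median reaction energies; each gives that median and the median of how far the bonds have come at the saddle points: 126 steps of the kind a 1,3-dipolar cycloaddition of an azomethine ylide to an alkyne: -67.5 kcal/mol, 21%; this step's own class, 157 steps: -31.9 kcal/mol, 33%; 701 steps of the kind an electrocyclic ring opening of a cyclobutenone to a vinylketene: -1.1 kcal/mol, 59%. A next step of this step's class has 2 points to allow for around the class's median: eight of ten or more of its steps keep within that; less far the more downhill that next step is.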